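`[F:8][C:2][F:9].CC(C)(C1CCC1)[C:3]#[CH:5]`

The carbene carbon C2 carries two fluorine atoms, F8 and F9, and no other substituent. Its partner is a terminal alkyne: C5 bears a single hydrogen, and C3 is bonded to a quaternary carbon that holds two methyl groups and a cyclobutyl ring. The step as drawn is `[F:8][C:2][F:9].CC(C)(C1CCC1)[C:3]#[CH:5]>>CC(C)(C1CCC1)[C:3]1=[CH:5][C@@:2]1([F:8])[F:9]`. The step drawn here, read from left to right, is an addition of a singlet carbene to an alkyne (a cyclopropene forms). The two bonds that form are C2-C5 and C2-C3, and both start from the same carbon. The product contains a three-membered ring with one carbon-carbon double bond; both fluorine atoms stay on the ring carbon that has no other substituent, while the hydrogen and the quaternary carbon stay on the two alkene carbons. Two separate molecules go in and one comes out. How high is the saddle point between them? And when a value is quoted as the barrier of this step, which value is meant: in which direction, and by how much, does each kind of energy move it? Barriers are counted from the separated molecules; unless something else is named they are given in electronic energy, in the gas phase, at ωB97M-V/def2-TZVP//B3LYP-D3(BJ)/def2-SVP. On that footing the step has a barrier in electronic energy above the separated molecules at ωB97M-V/def2-TZVP//B3LYP-D3(BJ)/def2-SVP in the gas phase that comes to 12.3 kcal/mol. This bare electronic value is the point from which the other kinds of energy are reached, one term at a time. Zero-point energy is the vibrational energy that every molecular structure retains even in its ground vibrational state. Once this term enters, the step has a barrier in electronic energy with zero-point energy above the separated molecules at ωB97M-V/def2-TZVP//B3LYP-D3(BJ)/def2-SVP in the gas phase that comes to 12.9 kcal/mol. Set beside the bare value, going from electronic energy to electronic energy with zero-point energy at B3LYP-D3(BJ)/def2-SVP in the gas phase moves the barrier, counted from the separated molecules, by 0.6 kcal/mol, which counts as about the same. What becomes of the barrier in enthalpy? The step shows a barrier in enthalpy above the separated molecules at ωB97M-V/def2-TZVP//B3LYP-D3(BJ)/def2-SVP in the gas phase that comes to 12.5 kcal/mol, and going from electronic energy to enthalpy at B3LYP-D3(BJ)/def2-SVP in the gas phase moves the barrier, counted from the separated molecules, by 0.2 kcal/mol, which counts as about the same. What does free energy do to the number, with every vibration treated as harmonic? The step then has a barrier in free energy (harmonic, 1 atm) above the separated molecules at ωB97M-V/def2-TZVP//B3LYP-D3(BJ)/def2-SVP in the gas phase that comes to 23.9 kcal/mol. Going from electronic energy to free energy (harmonic, 1 atm) at B3LYP-D3(BJ)/def2-SVP in the gas phase raises the barrier, counted from the separated molecules, by 11.6 kcal/mol. The treatment of the low modes is the next setting to change. With that change the step has a barrier in free energy (low modes after Grimme, 1 atm) above the separated molecules at ωB97M-V/def2-TZVP//B3LYP-D3(BJ)/def2-SVP in the gas phase that comes to 24.8 kcal/mol. Going from electronic energy to free energy (low modes after Grimme, 1 atm) at B3LYP-D3(BJ)/def2-SVP in the gas phase raises the barrier, counted from the separated molecules, by 12.5 kcal/mol. The standard state is the remaining setting, and it applies to both treatments of the vibrations. The harmonic treatment gives a barrier in free energy (harmonic, 1 M) above the separated molecules at ωB97M-V/def2-TZVP//B3LYP-D3(BJ)/def2-SVP in the gas phase that comes to 22.0 kcal/mol. The treatment of the low modes gives a barrier in free energy (low modes after Grimme, 1 M) above the separated molecules at ωB97M-V/def2-TZVP//B3LYP-D3(BJ)/def2-SVP in the gas phase that comes to 22.9 kcal/mol. Where does the step lead once the ring has closed? The path ends with a reaction energy of -52.5 kcal/mol in electronic energy between the minima at the two ends of the path at B3LYP-D3(BJ)/def2-SVP in the gas phase. The step has a reaction energy of -47.2 kcal/mol in electronic energy between the minima at the two ends of the path at ωB97M-V/def2-TZVP//B3LYP-D3(BJ)/def2-SVP in the gas phase.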